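In `CC[B:9](CC)[CH2:3][C:6](C1CC1)=[O:1]>>CC[B:9](CC)[O:1][C:6](C1CC1)=[CH2:3]`, the bond B9-O1 forms and the bond B9-C3 breaks. What else does the drawing demand? B9 carries two ethyl groups on both sides of the arrow, and C6 carries the cyclopropyl ring on both sides. On the left, C3 is a methylene group between B9 and C6, and O1 is doubly bonded to C6. On the right, O1 stands between B9 and C6, C3-C6 is a double bond, and C6-O1 is a single bond.

The step drawn here, read from left to right, is a 1,3-shift of boron from carbon to oxygen in an alpha-boryl ketone.

The structures name the atoms and leave every energy open. The saddle point between these two ends and the minima on both sides were optimised at B3LYP-D3(BJ)/def2-SVP in the gas phase, and each other level here is a single point on those geometries. A sceptic has two questions. What happens to the barrier when only the level of the energy changes? And what happens to the energy between the two ends?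

Unless something else is named, an energy here is an electronic energy at B3LYP-D3(BJ)/def2-SVP in the gas phase and a barrier is counted from the reactant at its lowest located minimum.

The first test keeps the name of the functional and changes the basis set. In electronic energy in the gas phase, the change from B3LYP-D3(BJ)/def2-SVP to B3LYP-D3(BJ)/6-31G(d)//B3LYP-D3(BJ)/def2-SVP moves the barrier, counted from the reactant at its lowest located minimum, by 0.2 kcal/mol: the two values count as about the same. The next test brings in a different functional and a different basis set. In electronic energy in the gas phase, the change from B3LYP-D3(BJ)/def2-SVP to M06-2X/def2-TZVP//B3LYP-D3(BJ)/def2-SVP lowers the barrier, counted from the reactant at its lowest located minimum, by 2.9 kcal/mol. One further functional remains to be tested, with that same basis set. In electronic energy in the gas phase, the change from B3LYP-D3(BJ)/def2-SVP to ωB97X-D/def2-TZVP//B3LYP-D3(BJ)/def2-SVP moves the barrier, counted from the reactant at its lowest located minimum, by 0.4 kcal/mol: the two values count as about the same.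

A shift is only a difference, and it leaves open the values that it joins. What are the barriers themselves? The barrier in electronic energy above the reactant at its lowest located minimum in the gas phase, always with the saddle point and the minima on both sides as optimised at B3LYP-D3(BJ)/def2-SVP, comes to 9.3 kcal/mol at B3LYP-D3(BJ)/def2-SVP, 9.5 kcal/mol at B3LYP-D3(BJ)/6-31G(d), 6.4 kcal/mol at M06-2X/def2-TZVP and 9.7 kcal/mol at ωB97X-D/def2-TZVP.

One question remains: what separates the left side of the arrow from the right side at each of these levels? The starting value is a reaction energy that comes to -15.5 kcal/mol in electronic energy between the reactant and the product, each at its lowest located minimum at B3LYP-D3(BJ)/def2-SVP in the gas phase. With the basis set changed, the step has a reaction energy that comes to -14.8 kcal/mol in electronic energy between the reactant and the product, each at its lowest located minimum at B3LYP-D3(BJ)/6-31G(d)//B3LYP-D3(BJ)/def2-SVP in the gas phase. The next functional brings a reaction energy that comes to -17.7 kcal/mol in electronic energy between the reactant and the product, each at its lowest located minimum at M06-2X/def2-TZVP//B3LYP-D3(BJ)/def2-SVP in the gas phase. The remaining level brings a reaction energy that comes to -13.1 kcal/mol in electronic energy between the reactant and the product, each at its lowest located minimum at ωB97X-D/def2-TZVP//B3LYP-D3(BJ)/def2-SVP in the gas phase.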